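What barrier, what lengths for the two forming bonds and what kind of transition state does the calculation give for `C[CH:9]=[N+:8]=[N-:2].FC(F)[C:3]#[CH:6]>>C[C@@H:9]1[N:8]=[N:2][CH:6]=[C:3]1C(F)F`?

The forecaster could see the structures, the bonds that change, the level, the medium and what was asked; it could see no number of the calculation. The step drawn here, read from left to right, is a 1,3-dipolar cycloaddition of a diazo compound to an alkyne. Partner A is `C[CH:9]=[N+:8]=[N-:2]`, which bears N2, N8 and C9, and partner B is `[CH:6]#[C:3]C(F)F`, which bears C3 and C6.

Read from the drawing, C9 carries a methyl group and a hydrogen, C3 carries the difluoromethyl group, and C6 is the terminal alkyne carbon with its hydrogen. Two bonds form: C9-C3 joins the two carbons, and N2-C6 joins the terminal nitrogen to the end of the alkyne. The product ring has five atoms, namely C9, N8, N2, C6 and C3. Within it C3-C6 drops to a double bond and C9-N8 drops to a single bond.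

The forecaster reasoned that the methyl group on C9 would make that carbon more nucleophilic. It thought that the difluoromethyl group would pull down the empty orbital of the alkyne and make C3 the better acceptor, a ranking that is probably mistaken, as such a group normally gives that role to the terminal carbon, C6. From its own ranking, the forecaster concluded that attack of C9 on C3 would be the strongest orbital interaction. It reasoned that this would give C9-C3 the shorter distance at the transition state and leave N2-C6 noticeably longer. The forecaster assumed that bringing two molecules together would add an entropic penalty to the electronic barrier. It reasoned that a moderately activated alkyne and a nucleophilic diazo compound would fix that electronic barrier, and that the penalty on top would fix the free-energy barrier. The forecaster inferred from two long forming bonds and a partially bent dipole that the transition state would be early.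

Now the calculation. Energies are given in free energy (harmonic, 1 atm) at ωB97M-V/def2-TZVP//B3LYP-D3(BJ)/def2-SVP in the gas phase and a barrier is counted from the separated molecules, unless something else is named. The climb to the saddle point can be split by partner. The 13.6 kcal/mol of electronic energy to distort partner A, the 9.5 kcal/mol of electronic energy to distort partner B and the electronic interaction energy of -16.9 kcal/mol between them add up to the barrier of 6.2 kcal/mol in electronic energy above the separated molecules at B3LYP-D3(BJ)/def2-SVP in the gas phase. The electronic distortion energy of partner B at B3LYP-D3(BJ)/def2-SVP in the gas phase, 9.5 kcal/mol, is smaller than that of partner A, 13.6 kcal/mol. Turning to the quantity asked for, the calculation arrives at a barrier of 23.4 kcal/mol above the separated molecules, in free energy (harmonic, 1 atm) at ωB97M-V/def2-TZVP//B3LYP-D3(BJ)/def2-SVP in the gas phase. The blind forecast of 23.0 kcal/mol for the barrier in free energy (harmonic, 1 atm) above the separated molecules at ωB97M-V/def2-TZVP//B3LYP-D3(BJ)/def2-SVP in the gas phase proved 0.4 kcal/mol too low, which counts as a hit. Over the whole step there comes a reaction energy that comes to -44.2 kcal/mol between the separate, relaxed molecules of the two sides, in free energy (harmonic, 1 atm) at ωB97M-V/def2-TZVP//B3LYP-D3(BJ)/def2-SVP in the gas phase.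

Next, the geometry of the saddle point. The optimised structure has a C9-C3 distance of 2.28 Å at the transition state. The forecast of 2.22 Å for C9-C3 proved 0.06 Å too short, which counts as a hit. At the nitrogen end of the ring, the same structure shows an N2-C6 distance of 2.34 Å. The forecast of 2.60 Å for N2-C6 proved 0.26 Å too long. For comparison, the closed ring has a C9-C3 distance of 1.50 Å at the product end of the path and an N2-C6 distance of 1.43 Å.

How far have the bonds come? The bond orders are of Wiberg's kind, in the IAO basis and the charges are IAO charges, at B3LYP-D3(BJ)/def2-SVP. The bond order of C9-C3 at the transition state, 0.27, and that of N2-C6, 0.25, are about the same. Alongside these stand a C9-N8 bond order of 1.33 at the transition state, a C3-C6 bond order of 2.58 and an N8-N2 bond order of 2.29. Between the partners, partner A has given up 0.16 e of charge at the transition state, and partner B has taken up 0.16 e of charge at the transition state. Along the path the bonds change in one stage. C9-C3 and N2-C6 are about equally far along at the transition state. C9-C3 stands at 27% of its change in bond order at the transition state, and N2-C6 stands at 22% of its change in bond order. The two forming bonds have made 24% of their change in bond order on average. The blind forecast that the transition state would be early holds: this is an early transition state.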